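Study note on one step, structures as drawn: `[SiH3:9][CH2:2][CH2:5][F:7]>>[SiH3:9][F:7].[CH2:2]=[CH2:5]`. As drawn, from left to right, this step is a four-centre beta-elimination of a 2-substituted ethylsilane.

The reactant is `[SiH3:9][CH2:2][CH2:5][F:7]`, an open two-carbon chain with a silyl group at one end and a fluorine at the other. C2 carries the silyl group: Si9 is bonded to C2 and bears three hydrogens. C5 carries the fluorine: F7 is bonded to C5 and to nothing else. C2 and C5 are both methylene carbons, each with two hydrogens, and a single bond joins them. The silicon and the fluorine therefore sit on neighbouring carbons, and in the reactant Si9 and F7 are connected through C2 and C5 alone. Hydrogens are all that the four reacting atoms bear beyond the chain itself. The molecule is neutral, with no formal charge on any atom.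

Now the changes, reading left to right. One molecule goes in and two come out. Si9-C2 breaks, which takes the silyl group off C2. C5-F7 breaks, which takes the fluorine off C5. Si9-F7 forms, and C2-C5 rises to a double bond. All seven hydrogens stay on the atoms that carry them in the reactant, and no bond to hydrogen appears on the list of changes. What is new on the right: `[SiH3:9][F:7]` has the silicon-fluorine bond, with Si9 bearing F7 and three hydrogens, and `[CH2:2]=[CH2:5]` has the carbon-carbon double bond, with C2 and C5 each bearing two hydrogens.

Both barriers count from the reactant at its lowest located minimum, at B3LYP-D3(BJ)/def2-SVP in the gas phase, with geometries and harmonic frequencies of that level; in this class one molecule passes through the saddle point. Zero-point energy is what a molecule's vibrations keep at absolute zero; a barrier takes in its change from starting point to saddle point. This reaction's barrier: 36.2 kcal/mol in electronic energy, 34.7 kcal/mol with zero-point energy; the correction is -1.5 kcal/mol. 78 reactions counted for the class: a median correction of -1.5 kcal/mol, four in five between -1.8 kcal/mol and -1.2 kcal/mol. A margin of 0.3 kcal/mol around the electronic barrier less 1.5 kcal/mol took in at least four in five of these reactions: keep it for a further reaction. Here: 36.2 kcal/mol less 1.5 kcal/mol leaves 34.7 kcal/mol, against 34.7 kcal/mol computed: 0.0 kcal/mol apart, inside the margin.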